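`C[C:2](=[S:5])[O:9][c:8]1cccc(-c2ccccc2F)c1`

Read as drawn, the reactant places a small set of groups around the reacting atoms. C2 bears a methyl group, a double bond to S5 and a single bond to O9. O9 links C2 to C8, a carbon of a benzene ring. Meta to C8 on that ring stands a second benzene ring, which has a fluorine atom on the carbon next to the ring junction. S5 is bound to C2 alone. The reaction as drawn is `C[C:2](=[S:5])[O:9][c:8]1cccc(-c2ccccc2F)c1>>C[C:2]([S:5][c:8]1cccc(-c2ccccc2F)c1)=[O:9]`.

The step drawn here, read from left to right, is a 1,3 shift of an aryl group from oxygen to sulfur in O-aryl thiono compounds.

Four atoms take part in the drawn changes: C8, O9, C2 and S5. At C8, the C8-S5 bond forms and the C8-O9 bond breaks. C8 thus exchanges one neighbouring heteroatom for another, and the ring to which it belongs keeps its six carbons. C2 stays bound to both heteroatoms on either side of the arrow; what differs is which of them holds the double bond. O9-C2 rises to a double bond and C2-S5 drops to a single bond. In the product, S5 bridges C2 and C8, and O9 is bound to C2 alone. The methyl group and the fluorinated ring appear unchanged on both sides.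

The drawings name the two ends of the step. Its path between them is the concern of this discussion. What follows is electronic energy at B3LYP-D3(BJ)/def2-SVP in the gas phase, with each barrier counted from the minimum at the reactant end of the path, wherever nothing else is named. Bond orders are Wiberg bond orders in the IAO basis and charges are IAO charges.

The atoms to look at along the path are C8, S5 and O9. In the calculation, 3% of the way along the stretch of the path in which the bonds change, the electronic energy at B3LYP-D3(BJ)/def2-SVP in the gas phase lies 16.6 kcal/mol above the minimum at the reactant end of the path; C8-S5 measures 2.60 Å (bond order 0.06), C8-O9 measures 1.46 Å (0.90).

Where does the transition state lie? The transition state is reached at 49% of the stretch of the path in which the bonds change. How high does it stand? The climb to it comes out as a 42.3 kcal/mol barrier at B3LYP-D3(BJ)/def2-SVP in the gas phase, in electronic energy, above the minimum at the reactant end of the path, with a 44.0 kcal/mol barrier at ωB97M-V/def2-TZVP//B3LYP-D3(BJ)/def2-SVP in the gas phase, in electronic energy, above the minimum at the reactant end of the path beside it. Is this transition state early, central or late? Early or late is judged here by the bond orders: on average the two forming and breaking bonds have come 54% of their way at the transition state (early under 40%, late over 60%), which makes it central; the place on the way, in per cent of the stretch, is a second measure. The path has a single stage.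

The atom to watch next remains C8, with S5 and O9 as its two partners. 76% of the way along the stretch of the path in which the bonds change, the electronic energy at B3LYP-D3(BJ)/def2-SVP in the gas phase lies 30.4 kcal/mol above the minimum at the reactant end of the path; C8-S5 measures 2.13 Å (bond order 0.85), C8-O9 measures 2.12 Å (0.11).

The point at 76% of that stretch is not the path's end: its energy stands 40.8 kcal/mol above the minimum at the product end of the path. The step as a whole carries a reaction energy of -10.4 kcal/mol at B3LYP-D3(BJ)/def2-SVP in the gas phase, in electronic energy, between the minima at the two ends of the path.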